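`C/[CH:7]=[C:9](/C)N.N[CH2:5][CH:3]=O`

Bonds that change: C5-C9 forms, C3-C7 forms, and C5-C3 breaks. The reactants are `C/[CH:7]=[C:9](/C)N` and `N[CH2:5][CH:3]=O`, the product is `C[C@@H:7]([CH:3]=O)[C@:9](C)(N)[CH2:5]N`. Reading the drawings: C7 and C9 are the two carbons of the double bond, C9 carries a methyl group and an amino group, and C7 carries a methyl group. In the other reactant, C3 is the aldehyde carbon and C5 is the methylene next to it, which bears an amino group. C9-C7 drops to a single bond in the product. So the aldehyde carbon and its methylene neighbour are split apart, and each is attached to one carbon of the former double bond. The four reacting atoms C3, C5, C9 and C7 form a ring of four atoms at the transition state.

Questions for myself. How long are the three bonds at the saddle point? Which of the two new bonds has come further, and where does the breaking bond stand between them? How high is the barrier, and what does the way back cost?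

The RGD1 data set gives the saddle point and the energies: electronic energies at B3LYP-D3/TZVP in the gas phase, each side as the set optimised it, each molecule on its own. Ours, on the set's geometries, are the bond orders (Wiberg, IAO basis) and the IAO charges, at B3LYP-D3(BJ)/def2-SVP. The set assigned the saddle point to this reaction with a trained classifier, and it reports no path followed from it at a DFT level.

The optimised saddle point shows lengths of 2.63 Å for C5-C9 and 1.57 Å for C3-C7 and 2.07 Å for C5-C3 at the transition state. On the two new bonds: at the transition state, C5-C9 is less advanced than C3-C7. In shares of the change, C3-C7 has made 87% of its change in bond order at the transition state, and C5-C9 has made 16% of its change in bond order. For the breaking bond, C5-C3 has made 49% of its change in bond order. The bond between the two alkene carbons is also worth a look, and there the calculation finds a C9-C7 bond order of 1.04. As an overall placement, on average the three forming and breaking bonds stand at 51% of their change in bond order, and the saddle point is central.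

Now the energies. The computed climb comes out as a barrier of 44.1 kcal/mol above the separate reactants. Setting the two sides against each other gives a reaction energy of -15.2 kcal/mol. For the back reaction there is a reverse barrier above the product that comes to 59.3 kcal/mol.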